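Let us put the molecule on the board, `C=[C:9]([C:7](=O)O)[C:5](=C)[NH2:4]`, and read what sits where. C9 and C5 are neighbours, joined by a bond drawn single. Each of them carries its own terminal methylene group through a double bond. C9 also holds the carboxylic acid carbon C7, with its carbonyl oxygen and its hydroxyl group. C5 holds the amino nitrogen N4. The acid carbon and the amine nitrogen are thus attached to adjacent carbons of a branched diene skeleton.

On the product side we draw `O=[C:7](O)[NH2:4]` and `C=[C:9]=[C:5]=C`. The first is the acid carbon now bonded to the nitrogen; the second is the four-carbon chain with three double bonds in a row. Reading one side against the other, C7-N4 forms, C7-C9 breaks and C5-N4 breaks. C9-C5 rises to a double bond. The reacting atoms N4, C5, C9 and C7 form a ring of four atoms at the transition state.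

What do we want to know as we walk along the path? Where does the transition state lie within the stretch in which the bonds change? How high is it? And do C7-N4 and C7-C9 change together or one after the other?

Two conventions go in the corner of the board. For the bonds, by bond order is meant the Wiberg bond order in the IAO basis. For the heights, energies are given in electronic energy at B3LYP-D3(BJ)/def2-SVP in the gas phase, unless something else is named, and a barrier is counted from the minimum at the reactant end of the path.

We start at the reactant end and look at the gap between the acid carbon and the nitrogen, and at the two bonds that hold these groups on the skeleton. In the calculation, at 1% of the stretch of the path in which the bonds change the electronic energy at B3LYP-D3(BJ)/def2-SVP in the gas phase is 12.6 kcal/mol above the minimum at the reactant end of the path, with C7-N4 at 2.35 Å (bond order 0.05), C7-C9 at 1.51 Å (0.93), C5-N4 at 1.42 Å (1.07).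

Next we move on to the top of the profile and keep our eyes on the same three contacts, the one between C7 and N4 and the two that tie these atoms to C9 and C5. There, at 72% of that stretch the energy is 88.0 kcal/mol, with C7-N4 at 1.51 Å (bond order 0.86), C7-C9 at 1.84 Å (0.49), C5-N4 at 2.11 Å (0.33). On the location of the saddle point, the transition state comes at 72% of the stretch of the path in which the bonds change.

Now the question of sequence for the bond that the acid carbon acquires and the bond that it gives up. The computed path settles this pair: along the path C7-N4 changes before C7-C9.

That leaves the height of the climb as a number we can carry away from the board. The path itself yields an 88.0 kcal/mol barrier in electronic energy above the minimum at the reactant end of the path at B3LYP-D3(BJ)/def2-SVP in the gas phase. On the same geometries, the second set of energies gives a 91.6 kcal/mol barrier in electronic energy above the minimum at the reactant end of the path at ωB97M-V/def2-TZVP//B3LYP-D3(BJ)/def2-SVP in the gas phase.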